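Start with the ring of six reacting atoms at the saddle point of this step, `C1[CH:6]=[CH:7][CH:9]=[CH:2]1.N#C[C:4]#[C:8]C#N>>N#C[C:4]1=[C:8](C#N)[C@@H:2]2C[C@H:6]1[CH:7]=[CH:9]2`: C6, C7, C9, C2, C8 and C4. The step drawn here, read from left to right, is a Diels-Alder reaction with an alkyne as the dienophile.

What can you read off the drawing? In `[CH:7]1=[CH:6]C[CH:2]=[CH:9]1` the bonds C6-C7 and C9-C2 are drawn double and C7-C9 is drawn single, while the methylene carbon links C6 and C2. In `N#C[C:4]#[C:8]C#N` C4 and C8 share a triple bond, and each of them carries a cyano group. Two new bonds form, C6-C4 and C2-C8. C6-C7 and C9-C2 drop to single bonds, C7-C9 rises to a double bond, and C4-C8 drops to a double bond, which gives `N#CC1=C(C#N)[C@H]2C=C[C@@H]1C2`.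

The saddle point and the minima on both sides were optimised at B3LYP-D3(BJ)/def2-SVP in the gas phase. Every other level here is a single point on those geometries. Two questions are open. What does each of the other levels do to the barrier? And what barrier stands at each level? Energies are given in electronic energy at B3LYP-D3(BJ)/def2-SVP in the gas phase and a barrier is counted from the separated molecules, unless something else is named.

Take B3LYP/6-31G(d) to begin with. What happens to the barrier there? From B3LYP-D3(BJ)/def2-SVP to B3LYP/6-31G(d)//B3LYP-D3(BJ)/def2-SVP the barrier, counted from the separated molecules, rises by 6.7 kcal/mol; both barriers are in electronic energy in the gas phase. Next, take PBE0-D3(BJ)/def2-SVP and ask the same thing. From B3LYP-D3(BJ)/def2-SVP to PBE0-D3(BJ)/def2-SVP//B3LYP-D3(BJ)/def2-SVP the barrier, counted from the separated molecules, falls by 2.8 kcal/mol; both barriers are in electronic energy in the gas phase. One level remains, M06-2X/def2-TZVP. What does it do? From B3LYP-D3(BJ)/def2-SVP to M06-2X/def2-TZVP//B3LYP-D3(BJ)/def2-SVP the barrier, counted from the separated molecules, rises by 3.9 kcal/mol; both barriers are in electronic energy in the gas phase.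

And the barriers themselves, in the same order of levels? Your starting point is a barrier of 6.5 kcal/mol in electronic energy above the separated molecules at B3LYP-D3(BJ)/def2-SVP in the gas phase. Take the next level and you have a barrier of 13.2 kcal/mol in electronic energy above the separated molecules at B3LYP/6-31G(d)//B3LYP-D3(BJ)/def2-SVP in the gas phase. The one after it gives a barrier of 3.7 kcal/mol in electronic energy above the separated molecules at PBE0-D3(BJ)/def2-SVP//B3LYP-D3(BJ)/def2-SVP in the gas phase. The last of the four stands at a barrier of 10.4 kcal/mol in electronic energy above the separated molecules at M06-2X/def2-TZVP//B3LYP-D3(BJ)/def2-SVP in the gas phase.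

Now the reaction energies, in that order again. You start from a reaction energy that comes to -40.1 kcal/mol in electronic energy between the separate, relaxed molecules of the two sides at B3LYP-D3(BJ)/def2-SVP in the gas phase. Next you have a reaction energy that comes to -33.9 kcal/mol in electronic energy between the separate, relaxed molecules of the two sides at B3LYP/6-31G(d)//B3LYP-D3(BJ)/def2-SVP in the gas phase. Then comes a reaction energy that comes to -51.0 kcal/mol in electronic energy between the separate, relaxed molecules of the two sides at PBE0-D3(BJ)/def2-SVP//B3LYP-D3(BJ)/def2-SVP in the gas phase. The last level gives a reaction energy that comes to -40.4 kcal/mol in electronic energy between the separate, relaxed molecules of the two sides at M06-2X/def2-TZVP//B3LYP-D3(BJ)/def2-SVP in the gas phase.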